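Groups at the reacting atoms, as drawn in `CO[C:2](OC)=[C:9]=O.C[C:4]#[CH:7]>>CO[C:2]1(OC)[C:9](=O)[C:4](C)=[CH:7]1`: C2 carries two methoxy groups, C9 carries a doubly bonded oxygen, C4 carries a methyl group and C7 carries one hydrogen. The step drawn here, read from left to right, is a [2+2] cycloaddition of a ketene with an alkyne to a cyclobutenone. On the left, the ketene `CO[C:2](=[C:9]=O)OC` is dimethoxyketene, with C9 double-bonded to both C2 and its oxygen. The alkyne `[CH:7]#[C:4]C` is propyne; its triple bond joins C4 and C7, and C7 is the terminal carbon. On the right stands one molecule, `CO[C:2]1(OC)[CH:7]=[C:4](C)[C:9]1=O`, which holds a four-membered ring of carbon atoms. Two new bonds are there on the product side: C2-C7 and C9-C4. The methoxy-bearing carbon of the ketene is now bonded to the hydrogen-bearing carbon of the alkyne, and the carbon bearing the oxygen is bonded to the methyl-bearing one. C2-C9 drops to a single bond. C4-C7 drops to a double bond, the one carbon-carbon double bond of the ring. No pair of atoms loses its connection altogether. In the product, C2 has four single bonds, and C9 is a ring ketone carbon.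
Both levels are run on one set of geometries, from B3LYP-D3(BJ)/def2-SVP; reaction energies are differences between the separate, relaxed molecules of the two sides; electronic energies in the gas phase are used throughout. At B3LYP-D3(BJ)/def2-SVP this step's reaction energy is -59.7 kcal/mol; at B3LYP-D3(BJ)/def2-TZVP it is -53.3 kcal/mol: a shift of +6.4 kcal/mol. In this class, with 76 steps counted, the shift has a median of +7.1 kcal/mol, eight of ten from +5.9 kcal/mol to +8.0 kcal/mol; this step, one of those counted, lies inside that span. For a further step of this class, the reaction energy at B3LYP-D3(BJ)/def2-TZVP is estimated as the one at B3LYP-D3(BJ)/def2-SVP plus 7.1 kcal/mol, give or take 1.2 kcal/mol, as far as that span reaches from the median; the margin tells how well the one level can stand in for the other in this class, not how accurate either is. This step by the rule: -59.7 kcal/mol plus 7.1 kcal/mol comes to -52.6 kcal/mol; the value computed at B3LYP-D3(BJ)/def2-TZVP is -53.3 kcal/mol, 0.7 kcal/mol away, inside the margin.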